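I start with the drawing: `CCOC(=O)[N-:4]/[N+:5](C)=[N:1]/C.C[CH:8]=[CH2:6]>>CCOC(=O)[N:4]1[N:5](C)[N:1](C)[CH2:6][C@@H:8]1C`. Which groups sit on the reacting atoms? N4 carries the ethoxycarbonyl group and the formal negative charge. N5, in the middle of the chain of three nitrogens, carries a methyl group and the formal positive charge. N1, at the other end of that chain, carries a methyl group too and is drawn double-bonded to N5. On the alkene, C8 carries the methyl group and C6 is the methylene end.

Now I read across the arrow. N1-C6 forms. N4-C8 forms. N1-N5 drops to a single bond, and C6-C8 drops to a single bond. Both ends of the chain are now tied to the alkene carbons, so a ring closes. I count the ring in the product: N1, N5, N4, C8, C6, five atoms in all. The saddle point here has the endo shape, with the reacting atoms in a ring of five. As drawn, from left to right, this step is a 1,3-dipolar cycloaddition of an azimine to an alkene.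

What I have open is this. How high is that saddle point? Is that height one number, or several? What becomes of it when the same geometries go to other levels? What does a surrounding medium do to it? Where does the step end?

I fix my convention: the level is ωB97M-V/def2-TZVP//B3LYP-D3(BJ)/def2-SVP in the gas phase and the energies are given in electronic energy, unless something else is named; a barrier is counted from the separated molecules. The calculation finds a barrier in electronic energy above the separated molecules at ωB97M-V/def2-TZVP//B3LYP-D3(BJ)/def2-SVP in the gas phase that comes to 11.6 kcal/mol.

I keep the structures and change only the level. With the saddle point and the minima on both sides kept as optimised at B3LYP-D3(BJ)/def2-SVP, the barrier in electronic energy above the separated molecules in the gas phase comes to 5.3 kcal/mol at B3LYP-D3(BJ)/def2-SVP, 9.0 kcal/mol at M06-2X/6-311+G(d,p), 6.5 kcal/mol at M06-2X/6-31G(d), 11.7 kcal/mol at M06-2X/def2-TZVP and 11.6 kcal/mol at ωB97M-V/def2-TZVP. That makes five numbers for one saddle point. My reference now is the level that produced the geometries, and I take the others against it one at a time. First comparison: going from B3LYP-D3(BJ)/def2-SVP to M06-2X/6-31G(d)//B3LYP-D3(BJ)/def2-SVP, in electronic energy in the gas phase, raises the barrier, counted from the separated molecules, by 1.2 kcal/mol. Next, going from B3LYP-D3(BJ)/def2-SVP to M06-2X/6-311+G(d,p)//B3LYP-D3(BJ)/def2-SVP, in electronic energy in the gas phase, raises the barrier, counted from the separated molecules, by 3.7 kcal/mol. Then, going from B3LYP-D3(BJ)/def2-SVP to M06-2X/def2-TZVP//B3LYP-D3(BJ)/def2-SVP, in electronic energy in the gas phase, raises the barrier, counted from the separated molecules, by 6.4 kcal/mol.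

That closes the levels. One question on the barrier remains, the medium, and I write down each case in turn. I begin here: going from the gas phase to a conductor-like polarizable continuum model of acetonitrile at B3LYP-D3(BJ)/def2-SVP, in electronic energy, raises the barrier, counted from the separated molecules, by 3.1 kcal/mol. Once more, going from the gas phase to the SMD (solvation model based on density) continuum model of acetonitrile at B3LYP-D3(BJ)/def2-SVP, in electronic energy, raises the barrier, counted from the separated molecules, by 2.6 kcal/mol. Next in line, going from the gas phase to a conductor-like polarizable continuum model of toluene at B3LYP-D3(BJ)/def2-SVP, in electronic energy, raises the barrier, counted from the separated molecules, by 1.7 kcal/mol. And to finish the series, going from the gas phase to the SMD (solvation model based on density) continuum model of toluene at B3LYP-D3(BJ)/def2-SVP, in electronic energy, raises the barrier, counted from the separated molecules, by 1.1 kcal/mol.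

Now I go past the saddle point to the ring I counted. The step ends with a reaction energy in electronic energy between the minima at the two ends of the path at B3LYP-D3(BJ)/def2-SVP in the gas phase that comes to -33.1 kcal/mol. The path closes with a reaction energy in electronic energy between the minima at the two ends of the path at ωB97M-V/def2-TZVP//B3LYP-D3(BJ)/def2-SVP in the gas phase that comes to -37.5 kcal/mol.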